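`CO[C@:4]1(c2ccncc2)[CH:2]=[CH:9][C:1]1=O`

C4 carries a methoxy group and a pyridine ring, and it has two ring neighbours: C1, the carbonyl carbon, and C2. C2 is doubly bonded to C9, and C9 is bonded to C1, which completes a four-membered ring. C2 and C9 each bear one hydrogen. The step as drawn is `CO[C@:4]1(c2ccncc2)[CH:2]=[CH:9][C:1]1=O>>CO/[C:4](c1ccncc1)=[CH:2]\[CH:9]=[C:1]=O`. As drawn, from left to right, this step is an electrocyclic ring opening of a cyclobutenone to a vinylketene.

Reading the two sides against each other, C1-C4 breaks, C1-C9 rises to a double bond, C2-C4 rises to a double bond, and C9-C2 drops to a single bond. The carbonyl carbon ends with two double bonds, one to oxygen and one to C9, while the methoxy group and the pyridine ring stay on C4.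

The saddle point and the minima on both sides were optimised at B3LYP-D3(BJ)/def2-SVP, and every other level in this text is a single point on those structures. How high is the barrier at the level of the geometry, and what reaction energy goes with it? What follows is electronic energy at B3LYP-D3(BJ)/def2-SVP in the gas phase wherever nothing else is named, with each barrier counted from the minimum at the reactant end of the path. On that footing the calculation finds a barrier in electronic energy above the minimum at the reactant end of the path at B3LYP-D3(BJ)/def2-SVP in the gas phase that comes to 26.0 kcal/mol. The step comes with a -14.7 kcal/mol reaction energy in electronic energy between the minima at the two ends of the path at B3LYP-D3(BJ)/def2-SVP in the gas phase.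

What do these numbers come to when the basis set alone differs? This single point carries a barrier in electronic energy above the minimum at the reactant end of the path at B3LYP-D3(BJ)/6-31G(d)//B3LYP-D3(BJ)/def2-SVP in the gas phase that comes to 26.5 kcal/mol. For the step it has a -13.1 kcal/mol reaction energy in electronic energy between the minima at the two ends of the path at B3LYP-D3(BJ)/6-31G(d)//B3LYP-D3(BJ)/def2-SVP in the gas phase. Set against B3LYP-D3(BJ)/def2-SVP, B3LYP-D3(BJ)/6-31G(d)//B3LYP-D3(BJ)/def2-SVP moves the barrier, counted from the minimum at the reactant end of the path, by 0.5 kcal/mol, which counts as about the same, both in electronic energy in the gas phase.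

What do they come to under a second functional? The first of two single points has a barrier in electronic energy above the minimum at the reactant end of the path at M06-2X/6-31G(d)//B3LYP-D3(BJ)/def2-SVP in the gas phase that comes to 31.6 kcal/mol. The step there comes with a -10.6 kcal/mol reaction energy in electronic energy between the minima at the two ends of the path at M06-2X/6-31G(d)//B3LYP-D3(BJ)/def2-SVP in the gas phase. Set against B3LYP-D3(BJ)/def2-SVP, M06-2X/6-31G(d)//B3LYP-D3(BJ)/def2-SVP raises the barrier, counted from the minimum at the reactant end of the path, by 5.6 kcal/mol, both in electronic energy in the gas phase. The second of them has a barrier in electronic energy above the minimum at the reactant end of the path at M06-2X/6-311+G(d,p)//B3LYP-D3(BJ)/def2-SVP in the gas phase that comes to 31.1 kcal/mol. Its value for the step is a -11.2 kcal/mol reaction energy in electronic energy between the minima at the two ends of the path at M06-2X/6-311+G(d,p)//B3LYP-D3(BJ)/def2-SVP in the gas phase. Set against B3LYP-D3(BJ)/def2-SVP, M06-2X/6-311+G(d,p)//B3LYP-D3(BJ)/def2-SVP raises the barrier, counted from the minimum at the reactant end of the path, by 5.0 kcal/mol, both in electronic energy in the gas phase.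

And under a third functional, again with two basis sets? The first of this pair gives a barrier in electronic energy above the minimum at the reactant end of the path at ωB97X-D/def2-SVP//B3LYP-D3(BJ)/def2-SVP in the gas phase that comes to 32.6 kcal/mol. The step there comes with a -9.3 kcal/mol reaction energy in electronic energy between the minima at the two ends of the path at ωB97X-D/def2-SVP//B3LYP-D3(BJ)/def2-SVP in the gas phase. Set against B3LYP-D3(BJ)/def2-SVP, ωB97X-D/def2-SVP//B3LYP-D3(BJ)/def2-SVP raises the barrier, counted from the minimum at the reactant end of the path, by 6.6 kcal/mol, both in electronic energy in the gas phase. The second of this pair gives a barrier in electronic energy above the minimum at the reactant end of the path at ωB97X-D/def2-TZVP//B3LYP-D3(BJ)/def2-SVP in the gas phase that comes to 31.8 kcal/mol. Its value for the step is a -10.1 kcal/mol reaction energy in electronic energy between the minima at the two ends of the path at ωB97X-D/def2-TZVP//B3LYP-D3(BJ)/def2-SVP in the gas phase. Set against B3LYP-D3(BJ)/def2-SVP, ωB97X-D/def2-TZVP//B3LYP-D3(BJ)/def2-SVP raises the barrier, counted from the minimum at the reactant end of the path, by 5.8 kcal/mol, both in electronic energy in the gas phase.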